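The reactant `C[C@@H:2]([O:6]O)[C@@H:8](C)[C:3](=O)O` is a four-carbon chain with a branch. C2 bears a methyl group, a hydrogen and the hydroperoxy group, whose inner oxygen is O6. Its neighbour C8 bears a methyl group, a hydrogen and the carboxyl group, whose carbon is C3. The outer oxygen of the hydroperoxy group carries a hydrogen and stays on O6 throughout.

What has to happen follows from the products, `C/[CH:2]=[CH:8]/C` and `O=[C:3](O)[O:6]O`. C3-O6 forms. C8-C3 breaks. C2-O6 breaks. C2-C8 rises to a double bond. The reacting atoms C3, C8, C2 and O6 make a ring of four atoms at the transition state.

How costly should this be? The forecaster reasoned that a ring this narrow would make the rearrangement costly. It thought that the lone pairs on O6 could reach the carbonyl carbon C3 and soften the cost somewhat.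

In what sequence should the bonds change? The forecaster pictured the carbonyl group on C3 as the natural acceptor, so it expected O6 to bind to C3 before the carbon-carbon bond gave way. It reasoned that C8-C3 would lengthen only once C3 had its new oxygen. The forecaster concluded that the path would therefore run in two stages through a single saddle point.

Where should the saddle point lie? The forecaster judged that the bond breaking would be incomplete there and that the alkene would be only partly made, so it expected a central transition state.

Two conventions come before the path itself. For the energies, energies are given in electronic energy at B3LYP-D3(BJ)/def2-SVP in the gas phase, unless something else is named, and a barrier is counted from the minimum at the reactant end of the path. For the bonds, bond orders are Wiberg bond orders in the IAO basis.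

Where do the four ring atoms stand near the reactant end of the path? The distance from O6 to C3 across the ring is the thing to look at, beside the two bonds that are to be given up: 3% into the stretch of the path in which the bonds change, the electronic energy at B3LYP-D3(BJ)/def2-SVP in the gas phase stands at 19.2 kcal/mol above the minimum at the reactant end of the path; C3-O6 is 2.19 Å long (bond order 0.06), C8-C3 is 1.56 Å long (0.91), C2-O6 is 1.55 Å long (0.86).

What to look at next is the middle of the stretch, with the same three contacts in view. There the ring has this shape: 50% into that stretch the energy stands at 60.7 kcal/mol; C3-O6 is 1.85 Å long (bond order 0.37), C8-C3 is 1.85 Å long (0.58), C2-O6 is 2.05 Å long (0.37).

Where does the top of the path lie? In the calculation the transition state lies at 56% of the stretch of the path in which the bonds change. On its position, the blind forecast that the transition state would be central holds: judged by how far the bond changes have come, the transition state is central.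

Do the new bond to C3 and the old one change one by one? C3-O6 reaches half of its change at 59% of the stretch of the path in which the bonds change, and C8-C3 reaches half of its change at 57% of that stretch. The sequence: the blind forecast that C3-O6 would change before C8-C3 along the path does not hold: along the path C8-C3 and C3-O6 change together. The third bond has its own mark, for C2-O6 reaches half of its change at 44% of the stretch of the path in which the bonds change.

How many stages does the path have? The blind forecast that the path would run in two stages does not hold: the path runs in one stage.

How high is the top? The path ends its climb with a barrier in electronic energy above the minimum at the reactant end of the path at B3LYP-D3(BJ)/def2-SVP in the gas phase that comes to 62.0 kcal/mol. Single-point energies on the same geometries yield a barrier in electronic energy above the minimum at the reactant end of the path at ωB97M-V/def2-TZVP//B3LYP-D3(BJ)/def2-SVP in the gas phase that comes to 66.6 kcal/mol. As for the height, the blind forecast of 45.0 kcal/mol for the barrier in electronic energy above the minimum at the reactant end of the path at B3LYP-D3(BJ)/def2-SVP in the gas phase came out 17.0 kcal/mol too low.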